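Let us start with what stands on the reacting atoms. The ring of `C[c:1]1[n:7][cH:9][cH:6][n:2][n:8]1` has six atoms, three of them nitrogen. C1 carries the methyl group and sits between N7 and N8, while C6 carries a hydrogen and sits between N2 and C9. In `[CH2:5]=[CH:3]C1CC1`, C3 carries the cyclopropyl group and C5 is a bare methylene end. Two bonds form in this step, C1-C5 and C6-C3, and C5-C3 drops to a single bond. In `C[C@@:1]12[CH2:5][C@H:3](C3CC3)[C@@H:6]([CH:9]=[N:7]1)[N:2]=[N:8]2`, C1 and C6 are joined by three bridges: N8-N2, N7-C9 and C5-C3.

So we ask how high the barrier of this step is. And when we write one number on the board, which kind of energy does it belong to, and where does its count begin?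

We need a convention before we write anything down: unless something else is named, an energy here is an electronic energy at ωB97M-V/def2-TZVP on geometries from B3LYP-D3(BJ)/def2-SVP in the gas phase, and a barrier is counted from the separated molecules. On that footing, the calculation finds a barrier in electronic energy above the separated molecules at ωB97M-V/def2-TZVP//B3LYP-D3(BJ)/def2-SVP in the gas phase that comes to 19.8 kcal/mol.

Now we walk through the kinds of energy. With zero-point energy in the count, the saddle point has a barrier in electronic energy with zero-point energy above the separated molecules at ωB97M-V/def2-TZVP//B3LYP-D3(BJ)/def2-SVP in the gas phase that comes to 21.5 kcal/mol. Enthalpy is next on the board, as a barrier in enthalpy above the separated molecules at ωB97M-V/def2-TZVP//B3LYP-D3(BJ)/def2-SVP in the gas phase that comes to 20.5 kcal/mol. Then we write free energy, which appears as a barrier in free energy (harmonic, 1 atm) above the separated molecules at ωB97M-V/def2-TZVP//B3LYP-D3(BJ)/def2-SVP in the gas phase that comes to 35.6 kcal/mol.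

The low modes deserve a word. The treatment after Grimme gives each vibration an entropy between that of a harmonic oscillator and that of a free rotor, closer to the rotor the softer the vibration, while zero-point energy and enthalpy stay harmonic. That treatment brings us a barrier in free energy (low modes after Grimme, 1 atm) above the separated molecules at ωB97M-V/def2-TZVP//B3LYP-D3(BJ)/def2-SVP in the gas phase that comes to 35.6 kcal/mol.

We switch the standard state next, and the harmonic treatment comes out as a barrier in free energy (harmonic, 1 M) above the separated molecules at ωB97M-V/def2-TZVP//B3LYP-D3(BJ)/def2-SVP in the gas phase that comes to 33.7 kcal/mol. With the low modes treated after Grimme, the same switch gives a barrier in free energy (low modes after Grimme, 1 M) above the separated molecules at ωB97M-V/def2-TZVP//B3LYP-D3(BJ)/def2-SVP in the gas phase that comes to 33.7 kcal/mol.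

Now for the starting point of the count. The two molecules also form a complex, and that minimum is a zero of its own. Counting from it, the calculation has a barrier in electronic energy above the complex of the two partners at ωB97M-V/def2-TZVP//B3LYP-D3(BJ)/def2-SVP in the gas phase that comes to 24.3 kcal/mol. The free-energy counterpart on our board is a barrier in free energy (harmonic, 1 M) above the complex of the two partners at ωB97M-V/def2-TZVP//B3LYP-D3(BJ)/def2-SVP in the gas phase that comes to 30.1 kcal/mol. Counted from the complex of the two partners the barrier in electronic energy at B3LYP-D3(BJ)/def2-SVP in the gas phase is 5.9 kcal/mol higher than counted from the separated molecules. Keep basis-set superposition in mind: with a double-zeta basis, partners that sit close use each other's basis functions, so the complex and the saddle point both come out a few kcal/mol too low relative to the separated molecules.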